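Question: what does a chain of two computed steps make of `CC(N)(N)C=C=O`, which bonds change in each step, and how high do the saddle points stand?

Answer. As drawn, the starting molecule `N[C:4]([CH:2]=[C:9]=O)([NH2:3])[CH3:6]` is built around one saturated carbon, C4. C4 carries four groups: the methyl carbon C6, the amino nitrogen N3, an amino group that bears no label, and the carbon C2. C2 bears one hydrogen and is double-bonded to C9. C9 is in turn double-bonded to an oxygen. Two double bonds meet at C9, and C9 has only these two neighbours. There is no ring in the drawing.

An atom keeps its label through the whole chain. Among like atoms of a molecule, which one carries a label on is our convention, no finding. From the first structure to the last, by the labels: C6-C9 and C9-N3 are there at the end and were not at the start; C6-C4, C9-C2 and C4-N3 were there at the start and are not at the end.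

Which of these changes belongs to which step? What molecule stands between the two steps? How high is each barrier?

In step 1 C6-C9 forms and C6-C4 breaks. The methyl group has changed its partner between the two drawings: in the reactant C6 sits on C4, in the product it sits on C9. The product is `N[C:4](=[CH:2][C:9](=O)[CH3:6])[NH2:3]`, in plain form `CC(=O)C=C(N)N`. Here C9 holds three neighbours, namely C6, the oxygen and C2, and the methyl carbon with C9 and the oxygen makes up an acetyl group. C9-C2 drops to a single bond, and C4-C2 rises to a double bond. C4 keeps both amino groups and has three neighbours in the product. C2 bears one hydrogen in both drawings, and the product side is one molecule.

At the saddle point the reacting atoms C6, C4, C2 and C9 form a ring of four atoms. How far does the methyl carbon stand there from each of its two partners? The optimised structure has lengths of 2.23 Å for C6-C4 and 2.15 Å for C6-C9 at the saddle point of step 1. On the terms that come next: charges are IAO charges and bond orders are Wiberg bond orders in the IAO basis, at B3LYP-D3(BJ)/def2-SVP on the data set's geometries. The calculation finds a C6-C4 bond order of 0.35 at the saddle point of step 1 and a C6-C9 bond order of 0.35. The other two bonds of the ring show a C9-C2 bond order of 1.57 and a C4-C2 bond order of 1.02.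

How high is this saddle point?

What is given here are electronic energies, without zero-point or thermal corrections, at B3LYP-D3/TZVP in the gas phase, and a barrier counts from the side before its step, each molecule optimised on its own. The energies are the RGD1 data set's own, at B3LYP-D3/TZVP; the set tied each saddle point to its reaction by a trained classifier and reports no path followed from any of them at a DFT level; bond orders and charges are ours, at B3LYP-D3(BJ)/def2-SVP on its geometries. The data set lists step 1 in the opposite direction: there the side told here as the reactant is listed as the product, and the barrier told here is counted from the data set's own energies of the saddle point and of that side.

The climb comes out as a barrier of 47.0 kcal/mol for step 1. With it comes a reaction energy of -28.9 kcal/mol for step 1.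

The second step takes `[CH3:6][C:9](=O)[CH:2]=[C:4](N)[NH2:3]` as its reactant. In step 2 C9-N3 forms and C9-C2 and C4-N3 break. In the reactant N3 is one of the two amino nitrogens on C4, and C9 is the acetyl carbon on the other side of C2. In the products N3 is bonded to C9, and the product side holds two molecules. One of them is `O=[C:9]([NH2:3])[CH3:6]`, in plain form `CC(N)=O`. In it C9 holds the methyl carbon C6, the oxygen and N3, which reads as an amide group. The other is `N[C:4]#[CH:2]`, in plain form `C#CN`. In it C4 and C2 are joined by a triple bond, C4 keeps the amino group that bears no label, and C2 keeps its one hydrogen. N3 bears two hydrogens in the reactant and in the product alike.

At the saddle point of this step the reacting atoms C9, N3, C4 and C2 form a ring of four atoms. How long are the three bonds that form or break? The geometry has lengths of 1.57 Å for C9-N3 and 1.64 Å for C9-C2 and 2.18 Å for C4-N3 at the saddle point of step 2. The bond that forms shows a C9-N3 bond order of 0.80. The two that break show a C9-C2 bond order of 0.73 and a C4-N3 bond order of 0.26. The fourth side of the ring has a C4-C2 bond order of 2.00.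

How high is the barrier here? For this step the calculation gives a barrier of 90.1 kcal/mol for step 2. Beside it stand a reaction energy of 46.1 kcal/mol for step 2 and a reverse barrier of 44.0 kcal/mol for step 2.

All three sides have been drawn, and what remains is the two steps laid end to end.

This chain is our joining of separate entries of the data set: one entry's product is the next entry's reactant, and its energies in the two entries agree within 0.05 kcal/mol. Whether a molecule would take this road is not something that the numbers say.

One group of numbers concerns the molecule between the two steps and the saddle points on either side of it. From the product of step 1 the way back is lower than the way on: 75.9 kcal/mol back over step 1's saddle point, 90.1 kcal/mol on over step 2's. The saddle point of step 2 lies 61.2 kcal/mol above the starting molecule: the product of step 1 lies 28.9 kcal/mol below the starting molecule, and step 2's barrier of 90.1 kcal/mol comes on top of that.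

The other group concerns the chain as a whole: its top, its closing side, and its two steps set against each other. The highest point of this chain is the saddle point of step 2, 61.2 kcal/mol above the starting molecule. This chain ends 17.2 kcal/mol above the starting molecule. Step 2 has the largest barrier, 90.1 kcal/mol, which is also the largest rise to any later saddle point: judged by electronic energy, it is the slowest step of this chain.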